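`C[C:4](C[CH:6]([NH2:5])[CH:3](C)C)=[O:1]`

How far apart do the two calculated barriers of this step lie, and what allowance carries over to a next step like it?

Let us start with the groups on the drawing: the reactant has a ketone at C4, which also bears a methyl group, and an amine at C6; one methylene group links C4 to C6, and C6 also bears one hydrogen and an isopropyl group, attached through its methine carbon C3: `C[C:4](C[CH:6]([NH2:5])[CH:3](C)C)=[O:1]>>[H]/[N:5]=[CH:6]/C[C:4](C)([OH:1])[CH:3](C)C`. The steps classed with this one are steps that start from one molecule, taken from a public data set and computed anew; they share one pattern of bonds with it: a carbon-carbon bond forms, a hydrogen-oxygen bond forms, a carbon-carbon bond breaks, a hydrogen-nitrogen bond breaks, a carbon-nitrogen single bond becomes a double bond and a carbon-oxygen double bond becomes a single bond. The class takes in which changing bonds share an atom and leaves out all else in a structure; in size the members go up to 10 non-hydrogen atoms.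

Now put labels on that pattern. C6-C3 breaks and C3-C4 forms, so the isopropyl group passes from C6 to the carbonyl carbon C4. N5 carries two hydrogens, and H5 is the one that moves: N5-H5 breaks and O1-H5 forms. C6-N5 rises to a double bond, and C4-O1 drops to a single bond. At the saddle point the reacting atoms C3, C4, O1, H5, N5 and C6 form a ring of six atoms. The product is a tertiary alcohol at C4, which now bears the isopropyl group and a hydroxyl group, and an imine at C6, where N5 keeps one hydrogen.

Electronic energies in the gas phase, barriers from the minimum at the reactant end of the path; both levels on geometries from B3LYP-D3(BJ)/def2-SVP. +8.2 kcal/mol: by so much this step's barrier moves from B3LYP-D3(BJ)/def2-SVP, 66.3 kcal/mol, to ωB97M-V/def2-TZVP, 74.5 kcal/mol. Of its class 60 steps are computed alike: for them that move has a median of +4.8 kcal/mol, and eight of ten lie between +2.3 kcal/mol and +8.0 kcal/mol: this step lies over the upper end of that span. What carries over to a next step computed alike is the barrier at B3LYP-D3(BJ)/def2-SVP plus the class's median, with an allowance of 3.2 kcal/mol, as an estimate of the barrier at ωB97M-V/def2-TZVP: in the class itself that held for eight of ten or more of the steps. This step's own two misses: 8.2 kcal/mol with nothing added, 3.4 kcal/mol with the median added (71.1 kcal/mol against 74.5 kcal/mol); the second is outside the allowance. This step is itself among the 60 steps counted.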